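`Br[C:5]([CH:9]=[CH2:1])=[CH2:7].CC(C)(C)[C:6](c1ccccc1)=[S:4]`

The labels on this drawing name the bonds to make, C7-C6 and C1-S4, and the bonds whose order changes: `Br[C:5]([CH:9]=[CH2:1])=[CH2:7].CC(C)(C)[C:6](c1ccccc1)=[S:4]>>CC(C)(C)[C@:6]1(c2ccccc2)[CH2:7][C:5](Br)=[CH:9][CH2:1][S:4]1`. The step drawn here, read from left to right, is a hetero-Diels-Alder reaction of a diene with a thiocarbonyl compound. The diene is `[CH2:1]=[CH:9][C:5](=[CH2:7])Br`, a chain of four carbons in the sequence C7, C5, C9, C1, with C7-C5 and C9-C1 drawn double and C5-C9 drawn single between them. Both ends of the chain are methylene ends; C5 carries the bromine and C9 carries one hydrogen. The partner is `CC(C)(C)[C:6](=[S:4])c1ccccc1`, whose reacting bond is the carbon-sulfur double bond C6-S4. C6 carries a tert-butyl group and a phenyl ring and has no hydrogen. The new bond C7-C6 joins the methylene end beside the bromine-bearing C5 to this carbon. The new bond C1-S4 joins the other methylene end, the one on C9, to the sulfur. Within the partner, C6-S4 drops to a single bond. Within the diene, C7-C5 drops to a single bond, C9-C1 drops to a single bond, and C5-C9 rises to a double bond. At the saddle point the reacting atoms form a ring of six atoms, and with the phenyl group as reference group the arrangement is exo. New in the product, `CC(C)(C)[C@:6]1(c2ccccc2)[CH2:7][C:5](Br)=[CH:9][CH2:1][S:4]1`, is a six-membered ring holding one sulfur atom. C6 now bears the tert-butyl group, the phenyl ring, C7 and S4, and is drawn with one defined configuration. S4 now bears two carbons, C6 and C1. One level throughout, B3LYP-D3(BJ)/def2-SVP, geometries and harmonic frequencies included; 298.15 K, ideal gases at 1 atm each; in this class two molecules meet at the saddle point; each barrier is taken from the separated molecules. A Gibbs free energy of activation adds to the electronic barrier the changes in zero-point energy, thermal enthalpy and, times minus the temperature, entropy. On this step a correction of +15.1 kcal/mol links the electronic barrier, 7.3 kcal/mol, to the barrier in free energy, 22.4 kcal/mol. +14.4 kcal/mol is the entropy term by itself: where two molecules moved and turned freely, one unit does so at the saddle point, and the rest has become vibration. Counted over 148 of the class's steps, the correction has a median of +14.7 kcal/mol; the middle four fifths reach from +13.8 kcal/mol to +15.8 kcal/mol; the step told here lies inside that range. Adding 14.7 kcal/mol to the electronic barrier of each of these steps gave the one in free energy to within 1.1 kcal/mol in at least four cases in five: the margin to keep. Applied here the rule yields 22.0 kcal/mol, the calculation 22.4 kcal/mol; that leaves 0.4 kcal/mol, which is inside the margin.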